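Let us put the step on the board: `C[C@H:1]1[CH:3]=[C:4](F)[CH2:9][O:2][C:6]1=O>>C/[CH:1]=[CH:3]/[C:4](F)=[CH2:9].O=[C:6]=[O:2]`. Two bonds have to break, C1-C6 and C9-O2, and both of them belong to the ring. No two atoms that stand apart on the left are joined on the right, so every other change we write down is a change between single and double bonds among neighbours. C1-C3 rises to a double bond. C4-C9 rises to a double bond as well, and C3-C4 drops to a single bond. O2-C6 rises to a double bond too.

The step drawn here, read from left to right, is a retro-hetero-Diels-Alder loss of carbon dioxide from a 3,6-dihydro-2-pyranone to a diene.

Let us walk around the ring on the left. It has six atoms: C1, C3, C4, C9, O2 and C6, and C6 is bonded back to C1. C1 carries the methyl group and C4 the fluorine. C6 carries a carbonyl oxygen, C3 and C4 share the ring's double bond, and C9 is a methylene group between C4 and O2. On the right stand two molecules. The four carbons C1, C3, C4 and C9 make up a chain, with the methyl group on C1 and the fluorine on C4, and C6 leaves with O2 and the carbonyl oxygen as carbon dioxide. In the chain the two double bonds lie at the two ends, C1-C3 and C4-C9, and C3-C4 is the single bond between them. C1 is a stereocentre on the left and a carbon of a double bond on the right.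

Several things stay open for us. How high is the climb from the ring to the pass between the two sides? Where along the path does the transition state lie? Do C1-C6 and C9-O2 break together, or one after the other? And is there a stop on the way?

To follow the path we need two conventions on the board. Unless something else is named, an energy here is an electronic energy at B3LYP-D3(BJ)/def2-SVP in the gas phase, and a barrier is counted from the minimum at the reactant end of the path. Bond orders are Wiberg bond orders in the IAO basis. We keep our eyes on C1-C6 and C9-O2 and read each by its length and its bond order.

We look at the ring and its two breaking bonds at the low end of the climb: 4% into the stretch of the path in which the bonds change, the electronic energy at B3LYP-D3(BJ)/def2-SVP in the gas phase stands at 13.4 kcal/mol above the minimum at the reactant end of the path; C1-C6 is 1.55 Å long (bond order 0.92), C9-O2 is 1.62 Å long (0.85).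

Now to the two ring bonds and the question of their sequence. Do they go one after the other? Along the path C1-C6 lags behind C9-O2. We can put a mark on the path for each of them: C9-O2 reaches half of its change at 41% of the stretch of the path in which the bonds change, and C1-C6 reaches half of its change at 57% of that stretch.

Is there an intermediate on the way, a stop with one of the two bonds broken and the other intact? The path runs in one stage.

Next we look for the top of the climb. Where does the pass lie? The transition state comes at 49% of the stretch of the path in which the bonds change. Judged by how far the bond changes have come, the transition state is central.

How high is the climb, counted from the ring? The calculation gives a barrier in electronic energy above the minimum at the reactant end of the path at B3LYP-D3(BJ)/def2-SVP in the gas phase that comes to 40.9 kcal/mol. Beside it stands a barrier in electronic energy above the minimum at the reactant end of the path at ωB97M-V/def2-TZVP//B3LYP-D3(BJ)/def2-SVP in the gas phase that comes to 46.8 kcal/mol.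

At the top of the climb we read the same two ring bonds again: 49% into the stretch of the path in which the bonds change, the electronic energy at B3LYP-D3(BJ)/def2-SVP in the gas phase stands at 40.9 kcal/mol above the minimum at the reactant end of the path; C1-C6 is 1.80 Å long (bond order 0.59), C9-O2 is 2.11 Å long (0.33).

The point at 49% of that stretch is not the path's end: its energy stands 46.1 kcal/mol above the minimum at the product end of the path. Across the whole step stands a -5.2 kcal/mol reaction energy in electronic energy between the minima at the two ends of the path at B3LYP-D3(BJ)/def2-SVP in the gas phase.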